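`c1coc([C:8]2=[CH:4][CH:6]=[CH:2][CH2:5][S:7]2)c1`

A furan ring sits on C8, the carbon bonded to S7, and the methylene carbon C5 stands on the other side of S7. The reactant is a six-membered ring that holds one sulfur atom and two carbon-carbon double bonds. Drawn in full, the step is `c1coc([C:8]2=[CH:4][CH:6]=[CH:2][CH2:5][S:7]2)c1>>c1coc([C:8](=[S:7])/[CH:4]=[CH:6]\[CH:2]=[CH2:5])c1`. S7-C5 breaks. S7-C8, C5-C2 and C6-C4 each rise to a double bond, and C2-C6 and C4-C8 each drop to a single bond. The furan ring is drawn unchanged on both sides, and C5 ends as the terminal methylene carbon of the chain. As drawn, from left to right, this step is a six-electron ring opening of a 2H-thiopyran, in which the bond from sulfur to the saturated ring carbon breaks, to an open-chain thiocarbonyl compound with a cis middle double bond.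

The forecaster reasoned that a carbon-sulfur single bond would be traded for a carbon-sulfur double bond. It reasoned that the pi bond to sulfur would be weak because of poor overlap between the carbon and sulfur p orbitals. A thiocarbonyl group was thought to be high in energy next to a ring where sulfur keeps two single bonds. The forecaster judged that conjugation with the furan ring and along the diene would offset too little of the lost single bond, and it expected an uphill opening. It reasoned that the sulfur lone pair and the furan ring would soften the barrier by stabilizing the developing thiocarbonyl character.

How high is the saddle point? Unless something else is named, barriers are counted from the reactant at its lowest located minimum and given in electronic energy, in the gas phase, at ωB97M-V/def2-TZVP//B3LYP-D3(BJ)/def2-SVP. The calculation finds a 32.7 kcal/mol barrier at ωB97M-V/def2-TZVP//B3LYP-D3(BJ)/def2-SVP in the gas phase, in electronic energy, above the reactant at its lowest located minimum. As to this height, the blind forecast of 30.0 kcal/mol for the barrier in electronic energy above the reactant at its lowest located minimum at ωB97M-V/def2-TZVP//B3LYP-D3(BJ)/def2-SVP in the gas phase was 2.7 kcal/mol too low.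

One saddle point can be quoted in several kinds of energy, and the bare electronic energy is only the starting point of the series. Zero-point energy comes first, with a 31.5 kcal/mol barrier at ωB97M-V/def2-TZVP//B3LYP-D3(BJ)/def2-SVP in the gas phase, in electronic energy with zero-point energy, above the reactant at its lowest located minimum. Enthalpy brings a 31.5 kcal/mol barrier at ωB97M-V/def2-TZVP//B3LYP-D3(BJ)/def2-SVP in the gas phase, in enthalpy, above the reactant at its lowest located minimum. Free energy comes next, with a 31.3 kcal/mol barrier at ωB97M-V/def2-TZVP//B3LYP-D3(BJ)/def2-SVP in the gas phase, in free energy (harmonic, 1 atm), above the reactant at its lowest located minimum.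

The treatment of low modes after Grimme places the entropy of each vibration between that of a harmonic oscillator and that of a free rotor, closer to the rotor the softer the vibration, while zero-point energy and enthalpy stay harmonic. This treatment yields a 31.4 kcal/mol barrier at ωB97M-V/def2-TZVP//B3LYP-D3(BJ)/def2-SVP in the gas phase, in free energy (low modes after Grimme, 1 atm), above the reactant at its lowest located minimum. For the other standard state, the two treatments give a 31.3 kcal/mol barrier at ωB97M-V/def2-TZVP//B3LYP-D3(BJ)/def2-SVP in the gas phase, in free energy (harmonic, 1 M), above the reactant at its lowest located minimum and a 31.4 kcal/mol barrier at ωB97M-V/def2-TZVP//B3LYP-D3(BJ)/def2-SVP in the gas phase, in free energy (low modes after Grimme, 1 M), above the reactant at its lowest located minimum.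

The open-chain thiocarbonyl compound is where the step leads. The path has a reaction energy of 26.0 kcal/mol at ωB97M-V/def2-TZVP//B3LYP-D3(BJ)/def2-SVP in the gas phase, in electronic energy, between the minima at the two ends of the path. The calculation also gives a reaction energy of 19.5 kcal/mol at B3LYP-D3(BJ)/def2-SVP in the gas phase, in electronic energy, between the minima at the two ends of the path. The step shows a reaction energy of 19.8 kcal/mol at ωB97M-V/def2-TZVP//B3LYP-D3(BJ)/def2-SVP in the gas phase, in electronic energy, between the reactant and the product, each at its lowest located minimum. The blind forecast of 12.0 kcal/mol for the reaction energy in electronic energy between the reactant and the product, each at its lowest located minimum at ωB97M-V/def2-TZVP//B3LYP-D3(BJ)/def2-SVP in the gas phase was 7.8 kcal/mol too low.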